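Look at the step on the board: `FC(F)(F)c1cccc(/[CH:4]=[CH:9]/[CH2:8][O:6][CH:5]=[CH2:2])c1>>FC(F)(F)c1cccc([C@H:4]([CH2:2][CH:5]=[O:6])[CH:9]=[CH2:8])c1`. The forecaster thought at once of a shift in a single move, with six atoms passing their bonds around a ring. Now read the drawing with me. C4 carries the aryl ring with its trifluoromethyl group and is double-bonded to C9. C9 is joined to C8, C8 to O6, O6 to C5, and C5 is double-bonded to C2. What changes on the way to the right-hand side? C2-C4 is a new bond and O6-C8 breaks. C5-O6 rises to a double bond and C8-C9 rises to a double bond, while C2-C5 and C9-C4 each drop to a single bond. The step drawn here, read from left to right, is a Claisen-type [3,3]-sigmatropic rearrangement of an allyl vinyl or allyl aryl ether, sulfide or amine. The path in question runs through a boat, with the six atoms of the reacting ring lying roughly as in the boat form of cyclohexane.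

How high should the climb be? The forecaster reasoned that the ends of the ring would be eclipsed in a boat, with some overlap lost. It reasoned that a boat path should therefore lie above a chair path. C4 would also lose the conjugation of its double bond with the ring on becoming tetrahedral, and that should raise the barrier somewhat.

What about the two bonds at the saddle point? The forecaster pictured O6-C8 stretched well beyond its normal length and C2-C4 still long. It thought that a boat would keep the forming bond a little longer than a chair would. The forecaster concluded that the stretching of both partial bonds would make the transition state central.

Now to the calculation. Energies are given in electronic energy with zero-point energy at PBE0-D3(BJ)/def2-TZVP//B3LYP-D3(BJ)/def2-SVP in the gas phase and a barrier is counted from the minimum at the reactant end of the path, unless something else is named. How high is the climb? The step costs a barrier of 31.0 kcal/mol at PBE0-D3(BJ)/def2-TZVP//B3LYP-D3(BJ)/def2-SVP in the gas phase, in electronic energy with zero-point energy, above the minimum at the reactant end of the path. The blind forecast of 31.0 kcal/mol for the barrier in electronic energy with zero-point energy above the minimum at the reactant end of the path at PBE0-D3(BJ)/def2-TZVP//B3LYP-D3(BJ)/def2-SVP in the gas phase is exactly the calculated value and counts as a hit. For the step as a whole, you get a -11.8 kcal/mol reaction energy at PBE0-D3(BJ)/def2-TZVP//B3LYP-D3(BJ)/def2-SVP in the gas phase, in electronic energy with zero-point energy, between the minima at the two ends of the path.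

Next, the geometry. The optimised saddle point has a single imaginary frequency of 372i cm-1. Where does the forming bond stand there? You find C2-C4 at 2.46 Å at the transition state. The forecast of 2.25 Å for C2-C4 is 0.21 Å shorter than the calculated value. That bond ends as C2-C4 at 1.55 Å at the product end of the path. And the bond that breaks? Its path runs from O6-C8 at 1.42 Å at the reactant end of the path to O6-C8 at 2.05 Å at the transition state. The forecast of 1.95 Å for O6-C8 is 0.10 Å shorter than the calculated value and counts as a hit.

How far have the bonds come at that point? For this part of the story, the charges are IAO charges and the bond orders are of Wiberg's kind, in the IAO basis, at B3LYP-D3(BJ)/def2-SVP. Around the rest of the ring, the saddle point carries a C5-O6 bond order of 1.45 at the transition state and a C8-C9 bond order of 1.47. Beside these stand a C2-C5 bond order of 1.50 and a C9-C4 bond order of 1.44. Now look at the two atoms of the breaking bond. On the oxygen you read a charge of -0.33 e on O6 at the reactant end of the path and a charge of -0.43 e on O6 at the transition state. On its carbon partner you read a charge of -0.04 e on C8 at the reactant end of the path and a charge of -0.14 e on C8 at the transition state.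

And the two bonds that are made and broken? The saddle point holds a C2-C4 bond order of 0.27 and an O6-C8 bond order of 0.33. C2-C4 has covered 28% of the way to its product bond order, and O6-C8 has covered 65% of the way to its product bond order. O6-C8 is further along than C2-C4 at the transition state. The imaginary mode tells you about the motion itself: of the stretching of the two forming and breaking bonds in the imaginary mode, O6-C8 makes up 61%. The two forming and breaking bonds have made 46% of their change in bond order on average at the transition state. The blind forecast that the transition state would be central holds: the saddle point is central.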